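In `Br[c:4]1[cH:5][cH:9]o[cH:6]1` the five-membered ring holds one oxygen, and the two carbons next to that oxygen are C9 and C6. The bromine sits on C4, which is bonded to C6, while C5, bonded to C9, carries only hydrogen. In `CS(=O)(=O)/[CH:1]=[CH:8]/C` the double bond C8-C1 bears a methylsulfonyl group on C1 and a methyl group on C8, on opposite sides of the double bond. The product `CS(=O)(=O)[C@H:1]1[C@H:6]2O[C@H:9]([CH:5]=[C:4]2Br)[C@@H:8]1C` shows what has to happen. The bonds C9-C8 and C6-C1 form, so the carbon with the methyl group is joined to the ring carbon remote from bromine, and the carbon with the sulfonyl group is joined to the ring carbon next to the brominated one. Inside the former furan ring, C9-C5 drops to a single bond and C4-C6 drops to a single bond, whereas C5-C4 rises to a double bond that still carries the bromine. The bond C8-C1 drops to a single bond. The oxygen remains attached to C9 and C6 and becomes a bridge in the bicyclic product. At the saddle point the reacting atoms form a ring of six atoms, and the arrangement is exo.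

The saddle point and the minima on both sides were optimised at B3LYP-D3(BJ)/def2-SVP in the gas phase; every other level enters as a single point on those geometries. How high is the barrier, and by how much does the number differ when the same structures are evaluated at another level? As a convention, energies are given in electronic energy at B3LYP-D3(BJ)/def2-SVP in the gas phase, unless something else is named, and a barrier is counted from the separated molecules.

The shifts are taken starting from the level that keeps the geometry's own basis set. Set against B3LYP-D3(BJ)/def2-SVP, B3LYP/def2-SVP//B3LYP-D3(BJ)/def2-SVP raises the barrier, counted from the separated molecules, by 11.3 kcal/mol, both in electronic energy in the gas phase. Next comes a level with a different basis set: set against B3LYP-D3(BJ)/def2-SVP, PBE0-D3(BJ)/def2-TZVP//B3LYP-D3(BJ)/def2-SVP raises the barrier, counted from the separated molecules, by 1.6 kcal/mol, both in electronic energy in the gas phase. For the third of the other levels, set against B3LYP-D3(BJ)/def2-SVP, ωB97M-V/def2-TZVP//B3LYP-D3(BJ)/def2-SVP raises the barrier, counted from the separated molecules, by 5.4 kcal/mol, both in electronic energy in the gas phase. For the fourth, set against B3LYP-D3(BJ)/def2-SVP, ωB97X-D/def2-TZVP//B3LYP-D3(BJ)/def2-SVP raises the barrier, counted from the separated molecules, by 8.4 kcal/mol, both in electronic energy in the gas phase.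

With the shifts stated, the barriers themselves can be set side by side: on the geometries optimised at B3LYP-D3(BJ)/def2-SVP, the saddle point's and those of the minima on both sides, the barrier in electronic energy above the separated molecules in the gas phase comes to 13.3 kcal/mol at B3LYP-D3(BJ)/def2-SVP, 24.6 kcal/mol at B3LYP/def2-SVP, 14.9 kcal/mol at PBE0-D3(BJ)/def2-TZVP, 18.7 kcal/mol at ωB97M-V/def2-TZVP and 21.7 kcal/mol at ωB97X-D/def2-TZVP.

What does the step release or cost between the two sides? At the geometry's own level the calculation finds a reaction energy of -16.7 kcal/mol in electronic energy between the separate, relaxed molecules of the two sides at B3LYP-D3(BJ)/def2-SVP in the gas phase. The single point in the same basis set yields a reaction energy of -5.4 kcal/mol in electronic energy between the separate, relaxed molecules of the two sides at B3LYP/def2-SVP//B3LYP-D3(BJ)/def2-SVP in the gas phase. The next level in the series has a reaction energy of -19.7 kcal/mol in electronic energy between the separate, relaxed molecules of the two sides at PBE0-D3(BJ)/def2-TZVP//B3LYP-D3(BJ)/def2-SVP in the gas phase. Then comes a reaction energy of -18.3 kcal/mol in electronic energy between the separate, relaxed molecules of the two sides at ωB97M-V/def2-TZVP//B3LYP-D3(BJ)/def2-SVP in the gas phase. The series closes with a reaction energy of -15.6 kcal/mol in electronic energy between the separate, relaxed molecules of the two sides at ωB97X-D/def2-TZVP//B3LYP-D3(BJ)/def2-SVP in the gas phase.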